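`C/[N+:2]([CH2-:9])=[CH:7]/c1ccccc1.C[C:5]#[CH:8]`

The ring of atoms in which the bonds change holds five atoms at the saddle point, N2, C9, C5, C8 and C7, all labelled in the reaction as drawn: `C/[N+:2]([CH2-:9])=[CH:7]/c1ccccc1.C[C:5]#[CH:8]>>C[N:2]1[CH2:9][C:5](C)=[CH:8][C@H:7]1c1ccccc1`. As drawn, from left to right, this step is a 1,3-dipolar cycloaddition of an azomethine ylide to an alkyne. In the azomethine ylide `[CH2-:9]/[N+:2](C)=[CH:7]\c1ccccc1`, N2 carries a methyl group and a formal positive charge, and it is joined by a double bond to C7 and by a single bond to C9. C9 is a methylene end with a formal negative charge. C7 bears one hydrogen and a phenyl ring. In the alkyne `[CH:8]#[C:5]C`, C5 and C8 share the triple bond; C5 bears a methyl group and C8 a hydrogen. Two bonds form: C7-C8 joins the phenyl-bearing carbon to the hydrogen-bearing end of the alkyne, and C9-C5 joins the methylene end to the methyl-bearing end. C7-N2 drops to a single bond, and C8-C5 drops to a double bond. The product `C[C:5]1=[CH:8][C@@H:7](c2ccccc2)[N:2](C)[CH2:9]1` has a new ring and carries no formal charges, and C7 in it is a stereocentre bearing the phenyl ring and a hydrogen. Harmonic frequencies, geometries and energies all come from B3LYP-D3(BJ)/def2-SVP, gas phase; both barriers are heights above the separated molecules; throughout this class two molecules meet at the saddle point. A barrier with zero-point energy is the electronic barrier plus the change in the energy that vibrations retain at absolute zero. This step's barrier is 2.2 kcal/mol in electronic energy and 3.4 kcal/mol with zero-point energy: a correction of +1.2 kcal/mol. Over 209 counted steps of the class: a median correction of +1.2 kcal/mol, +0.7 kcal/mol to +1.6 kcal/mol for four in five; this step's correction lies inside that range. Adding 1.2 kcal/mol to the electronic barrier of each of these steps gave the one with zero-point energy to within 0.5 kcal/mol in at least four cases in five: the margin to keep. On this step the rule predicts 3.4 kcal/mol, the calculation finds 3.4 kcal/mol, 0.0 kcal/mol away, inside the margin.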